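Notes for later, on one step. Start at the reactant end of the path: two separate molecules, every bond still as drawn on the left of this reaction: `C/[N+:1]([O-:8])=[CH:2]/C#N.CS(=O)(=O)/[N:6]=[CH:3]/C>>CS(=O)(=O)[N:6]1[C@@H:2](C#N)[N:1](C)[O:8][C@@H:3]1C`. As drawn, from left to right, this step is a 1,3-dipolar cycloaddition of a nitrone to an imine.

Read the left side atom by atom. In the nitrone, N1 carries a methyl group and the formal positive charge, O8 sits on N1 and carries the formal negative charge, and C2 is double-bonded to N1 and carries the cyano group and one hydrogen. In the imine, N6 carries the methylsulfonyl group and is double-bonded to C3, and C3 carries a methyl group and one hydrogen.

Now the right side. C2 is bonded to N6 and O8 to C3, so two bonds form, C2-N6 and O8-C3, and a ring closes. Walk round it: N6, C2, N1, O8, C3 and back to N6, a ring of five atoms. C2-N1 drops to a single bond, and N6-C3 drops to a single bond. N1-O8 is drawn single on both sides. N1 and O8 carry no formal charge on the right. The methyl group on N1, the cyano group on C2, the methylsulfonyl group on N6 and the methyl group on C3 all stay where they were.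

Two conventions before any numbers. Unless the sentence names something else, read every energy as electronic energy at B3LYP-D3(BJ)/def2-SVP in the gas phase and every barrier as measured from the complex of the two partners. The bond orders are of Wiberg's kind, in the IAO basis.

Partway up, how long are C2-N6 and O8-C3, and what are their bond orders? 49% into the stretch of the path in which the bonds change, the electronic energy at B3LYP-D3(BJ)/def2-SVP in the gas phase stands at 25.6 kcal/mol above the complex of the two partners; C2-N6 is 2.35 Å long (bond order 0.19), O8-C3 is 1.86 Å long (0.44).

Where does the transition state lie? The transition state comes at 58% of the stretch of the path in which the bonds change.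

How high does it stand? The calculation gives a barrier of 26.9 kcal/mol at B3LYP-D3(BJ)/def2-SVP in the gas phase, in electronic energy, above the complex of the two partners. Beside it stands a barrier of 25.8 kcal/mol at ωB97M-V/def2-TZVP//B3LYP-D3(BJ)/def2-SVP in the gas phase, in electronic energy, above the complex of the two partners.

How far have the two forming bonds got at that point? At the transition state the two forming bonds stand, on average, at 47% of their change in bond order; under 40% counts as early and over 60% as late, so it is central; the per cent of the stretch measures something else, the place on the way. The path runs in one stage.

And on the other side of the transition state, where do C2-N6 and O8-C3 stand? 98% into the stretch of the path in which the bonds change, the electronic energy at B3LYP-D3(BJ)/def2-SVP in the gas phase stands at 8.5 kcal/mol above the complex of the two partners; C2-N6 is 1.62 Å long (bond order 0.85), O8-C3 is 1.46 Å long (0.90). The path goes on beyond the point at 98% of that stretch: the energy there is still 8.7 kcal/mol above the minimum at the product end of the path. The step comes out with a -0.2 kcal/mol reaction energy at B3LYP-D3(BJ)/def2-SVP in the gas phase, in electronic energy, between the minima at the two ends of the path.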